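`c1cc2cccc[c:1]2[c:4](-[c:6]2[c:3]3n(n[cH:8]2)c(=O)c(-c2ccccc2)c[nH:7]3)[cH:2]1`, case A, starts at an unsubstituted phenyl ring. That ring is attached to a ring carbon beside the carbonyl carbon of a pyrimidinone ring, whose ring nitrogen carrying H7 is bonded to C3. The pyrimidinone shares the edge from C3 to a bridgehead nitrogen with a pyrazole ring, and the pyrazole runs on through a further nitrogen and C8 to C6. From C6 the single bond C6-C4 leads to a naphthalene unit. Around C6-C4 of case A, C3 belongs to a fused ring, C8 bears a hydrogen, C1 belongs to a fused ring and C2 bears a hydrogen. Behind the energies and geometries stands a neural network potential named OrbMol v2. `c1(C#N)cn[n:15]2c1nc(C)[cH:10][c:11]2-[n:16]1[c:12]2[n:13]cn(-c3ccc(C)cc3)c(=O)c2c[n:9]1`, case B, starts at a methyl group on a benzene ring. The opposite ring position is bonded to a nitrogen of a pyrimidinone ring, between the carbonyl carbon and a ring carbon that leads on to N13 and C12. C12 lies on the edge shared with a pyrazole ring, in which it is bonded to N16, and N16 is bonded to N9. The bond N16-C11 then reaches a pyrimidine ring with a methyl group on the carbon beyond C10, and this ring is fused to a further pyrazole ring bearing a cyano group. Of the four atoms beside the axis of case B, C12 belongs to a fused ring, N9 is bare, N15 belongs to a fused ring and C10 bears a hydrogen. `[c:19]12[c:23]([cH:21]ccc1cccc2)-[n:24]1[c:20]([S:22]CC(Nc2ccc(cc2)C(F)(F)F)=O)nc2cnc(Cl)n[c:18]12`, case C, starts at a trifluoromethyl group on a benzene ring. The opposite ring position holds the nitrogen of an amide, whose carbonyl carbon is bonded to a methylene group, and the methylene leads to S22. S22 is bonded to C20 of an imidazole ring, and that ring is fused through C18 to a pyrimidine ring carrying a chlorine atom on the carbon between its nitrogens. N24 lies between C20 and C18, and from it the bond N24-C23 reaches a naphthalene unit. Of the four atoms beside the axis of case C, C20 bears a sulfur substituent, C18 belongs to a fused ring, C19 belongs to a fused ring and C21 bears a hydrogen. The step, each time, is a rotation about the bond that joins two aromatic rings, through the flat form. How do the barriers of these molecules rank? These molecules differ in more than the groups next to the axis. At the saddle point C3 of case A faces C2 and C8 faces C1. The twist about C6-C4 of case A is about 55° in the first minimum, 3° at the transition state and about 55° in the second minimum. Where C3 of case A passes C2, H7···H2 closes to 1.69 Å at the transition state. The potential imitates ωB97M-V/def2-TZVPD. Going through the plane brings C12 of case B past C10 and N9 past N15. The twist of one ring against the other of case B goes from about 55° in the first minimum to 0° in the transition structure and to about 50° in the second minimum. Where C12 of case B passes C10, the nearest approach is N13···H10 at 2.14 Å. At the saddle point C20 of case C faces C21 and C18 faces C19. The angle between the two ring planes of case C reads 4° in the transition structure, against about 85° in the first minimum and about 85° in the second minimum. On the edge where C20 of case C faces C21, the closest contact at the saddle point is S22···H21 at 2.17 Å. The zero is the starting minimum, with gas-phase electronic energy. The turn passes through a saddle point 10.6 kcal/mol above the start for case A. A single starting conformer stands behind each barrier. End minus start of case A is 0.0 kcal/mol, too little to call one the lower. Next comes a 4.5 kcal/mol barrier for case B. The end of case B lies at 0.1 kcal/mol against the start, which counts as level. A single transition state was computed per molecule, and more may exist. The remaining example carries a 27.9 kcal/mol barrier for case C. The end of case C lies 2.2 kcal/mol above the start. Ranked by rising barrier: case B, case A, case C.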